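Student: What happens in this reaction, and which of the new bonds comes first?

Tutor: Let us begin at the reactant end of the path, where every bond is still as drawn, and read the structures slowly. The reaction is `O=[C:6]=[C:3](F)F.FC(F)C[C:1]#[CH:5]>>O=[C:6]1[C:3](F)(F)[C:1](CC(F)F)=[CH:5]1`. As drawn, from left to right, this step is a [2+2] cycloaddition of a ketene with an alkyne to a cyclobutenone.

Take the ketene, `O=[C:6]=[C:3](F)F`. Its C6 carries the oxygen and is double-bonded to C3, and C3 carries the two fluorines. Now the alkyne, `FC(F)C[C:1]#[CH:5]`. Its C5 is the terminal carbon and carries the hydrogen; its C1 carries a methylene group, and the next carbon along that chain carries two fluorines.

Compare the two sides of the arrow and you can read off what must change. Two bonds form, C3-C1 and C6-C5: the carbon with the fluorines joins the inner alkyne carbon, and the carbon with the oxygen joins the terminal one. The product, `O=[C:6]1[CH:5]=[C:1](CC(F)F)[C:3]1(F)F`, holds a four-membered ring. Inside that ring, C3-C6 is a single bond where the ketene had a double bond, and C5-C1 is a double bond where the alkyne had a triple bond. The oxygen stays on C6, and the two fluorines stay on C3.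

So the drawing tells us which atoms end up joined. It leaves open how the path gets there, and that is what we follow now.

A word on the numbers: energies are given in electronic energy at B3LYP-D3(BJ)/def2-SVP in the gas phase and a barrier is counted from the complex of the two partners, unless something else is named. Also, the bond orders are of Wiberg's kind, in the IAO basis.

Keep your eye on the pairs C3 and C1, C6 and C5. 1% into the stretch of the path in which the bonds change, the electronic energy at B3LYP-D3(BJ)/def2-SVP in the gas phase stands at 4.1 kcal/mol above the complex of the two partners; C3-C1 is 2.98 Å long (bond order 0.02), C6-C5 is 2.41 Å long (0.10).

Where does the transition state lie? 18% of the stretch of the path in which the bonds change lies before the transition state. How far have the two forming bonds come there? The two forming bonds have made 22% of their change in bond order at the transition state, on average: by that measure (under 40% early, over 60% late) it is early; where it lies on the way, in per cent of the stretch, is another measure.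

For the height of that saddle point, the calculation finds a barrier that comes to 7.4 kcal/mol above the complex of the two partners, in electronic energy at B3LYP-D3(BJ)/def2-SVP in the gas phase. Right beside it stands a barrier that comes to 10.9 kcal/mol above the complex of the two partners, in electronic energy at ωB97M-V/def2-TZVP//B3LYP-D3(BJ)/def2-SVP in the gas phase.

Do C3-C1 and C6-C5 change together, or one after the other? Along the path C6-C5 changes before C3-C1. C6-C5 has made half of its change by 23% of the stretch of the path in which the bonds change, and C3-C1 has made half of its change by 63% of that stretch. Along the path the bonds change in one stage.

Return to the same two pairs of atoms, C3 with C1 and C6 with C5. 50% into the stretch of the path in which the bonds change, the electronic energy at B3LYP-D3(BJ)/def2-SVP in the gas phase stands at 0.2 kcal/mol above the complex of the two partners; C3-C1 is 2.49 Å long (bond order 0.35), C6-C5 is 1.55 Å long (0.82).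

The point at 50% of that stretch is not the path's end: its energy stands 69.3 kcal/mol above the minimum at the product end of the path. The step as a whole has a reaction energy that comes to -69.1 kcal/mol between the minima at the two ends of the path, in electronic energy at B3LYP-D3(BJ)/def2-SVP in the gas phase.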